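`Cl[C:1]#[N+:7][N-:6]c1ccccc1.O=[N+]([O-])[CH:2]=[CH2:5]`

What sits on the atoms that react? The shared reactant `Cl[C:1]#[N+:7][N-:6]c1ccccc1` is the same in all four members. Its carbon end C1 bears a chlorine atom, its nitrogen end N6 bears a phenyl ring, and N7 stands between them. As drawn, C1 is joined to N7 by a triple bond, N7 has a positive formal charge and N6 a negative one. The other reactant is an alkene with two different ends. C5 is a bare methylene end, and C2 carries the group that varies: a nitro group in `[CH2:5]=[CH:2][N+](=O)[O-]`, a methyl group in `C=CC`, a methoxy group in `C=COC` and a formyl group in `C=CC=O`.

Which bonds must change? In every member C1-C2 forms, N6-C5 forms, C1-N7 drops to a double bond, and C2-C5 drops to a single bond. For the nitro member the whole reaction is `Cl[C:1]#[N+:7][N-:6]c1ccccc1.O=[N+]([O-])[CH:2]=[CH2:5]>>O=[N+]([O-])[C@H:2]1[C:1](Cl)=[N:7][N:6](c2ccccc2)[CH2:5]1`. The product, here `O=[N+]([O-])[C@@H:2]1[CH2:5][N:6](c2ccccc2)[N:7]=[C:1]1Cl`, is a five-membered ring of C1, C2, C5, N6 and N7. The chlorine atom stays on C1, the phenyl ring stays on N6, and the varying group stays on C2, directly beside the carbon that bears the chlorine.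

How do the four groups differ as drawn? Each is attached directly to a reacting atom, C2, and its attached atom lies two bonds from C5. That attached atom is nitrogen in the nitro group, oxygen in the methoxy group and carbon in the methyl and formyl groups. The nitro group has a nitrogen with a positive formal charge, double-bonded to one oxygen and single-bonded to another with a negative formal charge. The formyl group has a carbon double-bonded to oxygen. The methoxy group places a single oxygen between C2 and a methyl group, and the methyl group has only a carbon with its three hydrogens. The members therefore fall into two pairs: nitro and formyl have a double bond to oxygen on the attached atom, while methoxy and methyl have none.

What should these pairs do to the barrier? From the structures one would expect the barrier to depend on how well the frontier orbitals of the two reactants suit each other. The forecaster reasoned that the shared reactant would be rich in electrons and would prefer an alkene poor in electrons. It reasoned that the nitro group would pull electron density out of the double bond most strongly and would lower the empty orbital of the alkene furthest. The nitro member should therefore have the lowest barrier. The formyl group was thought to act in the same direction but more weakly, which should put the formyl member second. The forecaster judged that methoxy and methyl would both be donors and would suit the shared reactant poorly. It argued that the methoxy group would polarise the double bond in a way that suits attack by C1 at C2, but this is probably mistaken, as methoxy makes C5 the nucleophilic end, which would usually favour bonding of C1 to C5. Methyl was thought to offer only weak donation. The methyl member should therefore have the highest barrier, with the methoxy member between it and the formyl member.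

How high are the barriers? In the calculation, energies are given in electronic energy at ωB97M-V/def2-TZVP//B3LYP-D3(BJ)/def2-SVP in the gas phase, unless something else is named, and a barrier is counted from the separated molecules. The blind forecast that the barriers would rise in the order the nitro member, the formyl member, the methoxy member and the methyl member does not hold: in rising order of the barrier in electronic energy above the separated molecules at ωB97M-V/def2-TZVP//B3LYP-D3(BJ)/def2-SVP in the gas phase: the nitro member, -0.5 kcal/mol; the formyl member, 0.7 kcal/mol; the methyl member, 4.2 kcal/mol; the methoxy member, 6.3 kcal/mol. The calculation finds a range of 6.8 kcal/mol between the lowest and the highest value of the barrier in electronic energy above the separated molecules at ωB97M-V/def2-TZVP//B3LYP-D3(BJ)/def2-SVP in the gas phase in the series. Beside it stands a range of 6.6 kcal/mol between the lowest and the highest value of the barrier in electronic energy above the separated molecules at B3LYP-D3(BJ)/def2-SVP in the gas phase in the series.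

Now the reaction energies. In rising order of the reaction energy in electronic energy between the separate, relaxed molecules of the two sides at ωB97M-V/def2-TZVP//B3LYP-D3(BJ)/def2-SVP in the gas phase: the methyl member, -76.4 kcal/mol; the nitro member, -73.3 kcal/mol; the formyl member, -72.1 kcal/mol, and the methoxy member, -71.2 kcal/mol, about the same. Does the reaction energy go along with the barrier here?

Among the four members, in three of the five pairs that differ in both, the lower barrier in electronic energy above the separated molecules at ωB97M-V/def2-TZVP//B3LYP-D3(BJ)/def2-SVP in the gas phase goes with the lower reaction energy between the separate, relaxed molecules of the two sides, in the other two with the higher: the two do not go one way together; in one further pair the barrier differs though the reaction energy does not.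

Next come the transition states themselves. For these, charges are IAO charges and bond orders are Wiberg bond orders in the IAO basis, at B3LYP-D3(BJ)/def2-SVP. The transition state is early in all four members.

How far have the two new bonds come at that point? The two forming bonds have made 19% of their change in bond order on average at the transition state of the nitro member, and the two forming bonds have made 18% of their change in bond order on average at the transition state of the methyl member. For the remaining pair, the two forming bonds have made 22% of their change in bond order on average at the transition state of the methoxy member, and the two forming bonds have made 18% of their change in bond order on average at the transition state of the formyl member.

How evenly do the two new bonds share that change? The optimised structures have a synchronicity of 0.96 at the transition state of the nitro member and a synchronicity of 0.89 at the transition state of the methyl member. Next to these stand a synchronicity of 0.92 at the transition state of the methoxy member and a synchronicity of 0.93 at the transition state of the formyl member. N6-C5 and C1-C2 are about equally far along at the transition state of the nitro member, and N6-C5 and C1-C2 are about equally far along at the transition state of the formyl member.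

What do the two alkene carbons carry at the transition state? Take C2, the carbon with the varying group. In rising order of the charge on C2 at the transition state: the formyl member, -0.19 e; the nitro member, -0.12 e, and the methyl member, -0.11 e, about the same; the methoxy member, 0.07 e. Does the charge on C2 go along with the barrier here?

Among the four members, in four of the five pairs that differ in both, the lower barrier in electronic energy above the separated molecules at ωB97M-V/def2-TZVP//B3LYP-D3(BJ)/def2-SVP in the gas phase goes with the more negative charge on C2 at the transition state, in the other one with the more positive; in one further pair the barrier differs though that charge does not.

Now C5, the methylene end. In rising order of the charge on C5 at the transition state: the methoxy member, -0.36 e; the methyl member, -0.29 e; the nitro member, -0.25 e, and the formyl member, -0.24 e, about the same. Does the charge on C5 go along with the barrier here?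

Among the four members, in every pair that differs in both, the lower barrier in electronic energy above the separated molecules at ωB97M-V/def2-TZVP//B3LYP-D3(BJ)/def2-SVP in the gas phase goes with the less negative charge on C5 at the transition state; in one further pair the barrier differs though that charge does not.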